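For the reaction `[H]/[N:8]=[CH:3]\CO.N[CH2:4][CH2:5][OH:2]>>[O:2]=[CH2:5].N[CH2:4][CH:3](CO)[NH2:8]`, which bonds have to be made and broken, and what barrier does the calculation find for this step?

C4-C3 and N8-H2 have to be made, and C4-C5 and O2-H2 have to be broken. A class means here the same pattern of bonds that form, break or change their order, between the same elements; its members are steps of two public data sets, computed anew.

The imine `[H]/[N:8]=[CH:3]\CO` has a double bond between C3 and N8. C3 carries one hydrogen and a hydroxymethyl group, and N8 carries one hydrogen. The other reactant, `N[CH2:4][CH2:5][OH:2]`, is ethanolamine, a chain of two carbons. C4 carries the amino group and two hydrogens, C5 carries two hydrogens and O2, and O2 carries H2.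

The carbon-carbon bond of the ethanolamine chain is the one that breaks, and its hydroxyl hydrogen H2 is the atom that leaves O2. Each end of the imine double bond takes a new partner: C4 bonds to C3, and H2 bonds to N8. C3-N8 therefore drops to a single bond. C5 and O2 each lose a partner, C4 and H2 respectively, and C5-O2 rises to a double bond. The reacting atoms are C3, C4, C5, O2, H2 and N8, and at the saddle point they form a ring of six atoms. The amino group on C4 and the hydroxymethyl group on C3 are attached to this ring, and none of their own bonds stands among those that change.

C5 and O2 leave as formaldehyde, `[O:2]=[CH2:5]`. The other product, `N[CH2:4][CH:3](CO)[NH2:8]`, has a new carbon-carbon bond, C4-C3, and C3 now bears C4, the hydroxymethyl group, one hydrogen and N8, which has become an amino group through the new N8-H2 bond.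

Electronic energies in the gas phase, barriers from the separated molecules; both levels on geometries from B3LYP-D3(BJ)/def2-SVP. Between B3LYP/def2-SVP and B3LYP-D3(BJ)/def2-SVP this step's barrier moves by -7.2 kcal/mol: from 62.0 kcal/mol to 54.8 kcal/mol. The 130 steps of its class computed alike show -6.7 kcal/mol in the median for that change, eight of ten between -8.1 kcal/mol and -5.5 kcal/mol: this step lies inside that span. What to allow for on a next step of this class computed alike: 1.4 kcal/mol around the barrier at B3LYP/def2-SVP with the class's median added, as in eight of ten or more of these steps. For this step too the sum came within the allowance: 55.3 kcal/mol, 0.5 kcal/mol from its barrier at B3LYP-D3(BJ)/def2-SVP; with nothing added the two barriers lie 7.2 kcal/mol apart; this step is one of the 130 steps counted.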